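`O=S(=O)(c1ccccc1)/[CH:6]=[CH:8]/[CH:9]=[CH2:2].N#C[C:3]#[C:4]C#N`

Note to self, start with the ring: at the saddle point six reacting atoms close up, C2, C9, C8 and C6 from the one molecule, C3 and C4 from the other, in `O=S(=O)(c1ccccc1)/[CH:6]=[CH:8]/[CH:9]=[CH2:2].N#C[C:3]#[C:4]C#N>>N#C[C:3]1=[C:4](C#N)[C@H:6](S(=O)(=O)c2ccccc2)[CH:8]=[CH:9][CH2:2]1`.

As drawn, from left to right, this step is a Diels-Alder reaction with an alkyne as the dienophile.

Reading the drawing: C2 is the methylene end of the chain, and C6 is the far carbon, the one carrying the sulfonyl group with its phenyl ring. C3 and C4 each carry a cyano group. Two bonds form, C2-C3 and C6-C4. C2-C9 and C8-C6 drop to single bonds, and C9-C8 rises to a double bond. C3-C4, triple in the open chain, is double in the product, which holds a ring of six carbons.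

The saddle point and the minima on both sides were optimised at B3LYP-D3(BJ)/def2-SVP, and every other level here is a single point on those geometries. So the open questions: how high is the barrier at the geometry's own level, what do the other levels give, and how far apart do those numbers sit?

For the energies, the setting, unless another is named: electronic energy, B3LYP-D3(BJ)/def2-SVP, the gas phase, with a barrier measured from the separated molecules. The step has a 15.7 kcal/mol barrier at B3LYP-D3(BJ)/def2-SVP in the gas phase, in electronic energy, above the separated molecules.

Now the single points, one name at a time. The geometry's functional on another basis set yields a 14.7 kcal/mol barrier at B3LYP-D3(BJ)/6-31G(d)//B3LYP-D3(BJ)/def2-SVP in the gas phase, in electronic energy, above the separated molecules. Another functional on the geometry's basis set brings a 14.6 kcal/mol barrier at PBE0-D3(BJ)/def2-SVP//B3LYP-D3(BJ)/def2-SVP in the gas phase, in electronic energy, above the separated molecules. Then come two levels that share a basis set, the first with a 20.4 kcal/mol barrier at M06-2X/6-311+G(d,p)//B3LYP-D3(BJ)/def2-SVP in the gas phase, in electronic energy, above the separated molecules. Its partner has a 21.6 kcal/mol barrier at ωB97X-D/6-311+G(d,p)//B3LYP-D3(BJ)/def2-SVP in the gas phase, in electronic energy, above the separated molecules. The remaining level gives a 21.8 kcal/mol barrier at ωB97M-V/def2-TZVP//B3LYP-D3(BJ)/def2-SVP in the gas phase, in electronic energy, above the separated molecules.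

Next the two ends of the path: what separates the open molecules from the ring product? The geometry's own level has a reaction energy of -71.3 kcal/mol at B3LYP-D3(BJ)/def2-SVP in the gas phase, in electronic energy, between the separate, relaxed molecules of the two sides. The two single points taken first yield a reaction energy of -70.7 kcal/mol at B3LYP-D3(BJ)/6-31G(d)//B3LYP-D3(BJ)/def2-SVP in the gas phase, in electronic energy, between the separate, relaxed molecules of the two sides and a reaction energy of -81.2 kcal/mol at PBE0-D3(BJ)/def2-SVP//B3LYP-D3(BJ)/def2-SVP in the gas phase, in electronic energy, between the separate, relaxed molecules of the two sides. The pair sharing a basis set comes out with a reaction energy of -71.5 kcal/mol at M06-2X/6-311+G(d,p)//B3LYP-D3(BJ)/def2-SVP in the gas phase, in electronic energy, between the separate, relaxed molecules of the two sides and a reaction energy of -73.3 kcal/mol at ωB97X-D/6-311+G(d,p)//B3LYP-D3(BJ)/def2-SVP in the gas phase, in electronic energy, between the separate, relaxed molecules of the two sides. The remaining level gives a reaction energy of -71.5 kcal/mol at ωB97M-V/def2-TZVP//B3LYP-D3(BJ)/def2-SVP in the gas phase, in electronic energy, between the separate, relaxed molecules of the two sides.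

Back to the barrier, and how far each single point sits from the geometry's own level, in the same order as before. For the first one, from B3LYP-D3(BJ)/def2-SVP to B3LYP-D3(BJ)/6-31G(d)//B3LYP-D3(BJ)/def2-SVP the barrier, counted from the separated molecules, moves by 1.0 kcal/mol: the two values count as about the same; both barriers are in electronic energy in the gas phase. For the second, from B3LYP-D3(BJ)/def2-SVP to PBE0-D3(BJ)/def2-SVP//B3LYP-D3(BJ)/def2-SVP the barrier, counted from the separated molecules, falls by 1.1 kcal/mol; both barriers are in electronic energy in the gas phase. Then the pair: from B3LYP-D3(BJ)/def2-SVP to M06-2X/6-311+G(d,p)//B3LYP-D3(BJ)/def2-SVP the barrier, counted from the separated molecules, rises by 4.7 kcal/mol; both barriers are in electronic energy in the gas phase. As for its partner, from B3LYP-D3(BJ)/def2-SVP to ωB97X-D/6-311+G(d,p)//B3LYP-D3(BJ)/def2-SVP the barrier, counted from the separated molecules, rises by 5.9 kcal/mol; both barriers are in electronic energy in the gas phase. And for the remaining level, from B3LYP-D3(BJ)/def2-SVP to ωB97M-V/def2-TZVP//B3LYP-D3(BJ)/def2-SVP the barrier, counted from the separated molecules, rises by 6.1 kcal/mol; both barriers are in electronic energy in the gas phase.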